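I start with what is drawn. The diazo partner is `CC(C)=[N+]=[N-]`, and it stays the same throughout. One alkyne is `[CH:2]#[C:9]CC(=O)OC`. The other is `[CH:2]#[C:9]C1OCCO1`. Each alkyne has a hydrogen on C2 and the varied group on C9. In the (methoxycarbonyl)methyl group, a methylene is bonded to C9 and the ester group hangs on that methylene. In the 1,3-dioxolan-2-yl group, a ring carbon bearing two oxygens is bonded to C9. The change sits right on C9, an atom that gains a bond. I commit to that and write out both reactions: `C[C:4](C)=[N+:7]=[N-:5].COC(=O)C[C:9]#[CH:2]>>COC(=O)C[C:9]1=[CH:2][N:5]=[N:7][C:4]1(C)C` and `C[C:4](C)=[N+:7]=[N-:5].C1COC([C:9]#[CH:2])O1>>C[C:4]1(C)[N:7]=[N:5][CH:2]=[C:9]1C1OCCO1`. C4-C9 forms, N5-C2 forms, and a five-membered ring closes.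

What should the change do? The forecaster reasoned that the barrier should fall as the alkyne became poorer in electrons at the carbons taking the new bonds. It reasoned that the ester would reach C9 only through one saturated carbon, and that its pull would be much diluted. The forecaster argued that the two oxygens of the dioxolane would withdraw density with no spacer between the carbon that bears them and C9. It thought that this should lower the accepting orbital of the alkyne more than the remote ester could. The forecaster thought the carbonyl might tighten the complex of the ester partner a little. It expected the 1,3-dioxolan-2-yl member to have the lower barrier, and it guessed a figure for the gap.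

Now the calculation. Unless something else is named, an energy here is an electronic energy at ωB97M-V/def2-TZVP on geometries from B3LYP-D3(BJ)/def2-SVP in the gas phase and a barrier is counted from the complex of the two partners. The blind forecast that the 1,3-dioxolan-2-yl member would have the lower barrier holds: the barrier in electronic energy above the complex of the two partners at ωB97M-V/def2-TZVP//B3LYP-D3(BJ)/def2-SVP in the gas phase for the (methoxycarbonyl)methyl member, 18.0 kcal/mol, is higher than that for the 1,3-dioxolan-2-yl member, 14.8 kcal/mol. As for the size of the gap, the blind forecast of 1.5 kcal/mol for the gap by which the 1,3-dioxolan-2-yl member would lie below the other, both barriers taken in electronic energy above the complex of the two partners at ωB97M-V/def2-TZVP//B3LYP-D3(BJ)/def2-SVP in the gas phase, came out 1.7 kcal/mol too small, which counts as a hit. In the calculation, the barrier in electronic energy above the complex of the two partners at ωB97M-V/def2-TZVP//B3LYP-D3(BJ)/def2-SVP in the gas phase of the 1,3-dioxolan-2-yl member lies 3.2 kcal/mol below that of the (methoxycarbonyl)methyl member.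

I go to the transition states. The bond to ask about now is C4-C9, the new bond at the carbon carrying the varied group. Then comes N5-C2, at the hydrogen-bearing end of the alkyne. Bond orders are Wiberg bond orders in the IAO basis, at B3LYP-D3(BJ)/def2-SVP. The two members are about the same in the C4-C9 distance, the N5-C2 distance, the mean share of their change in bond order that the two forming bonds have made and the synchronicity, all at the transition state. I take the dioxolane side on its own: C4-C9 and N5-C2 are about equally far along at the transition state of the 1,3-dioxolan-2-yl member. Placed along the path, the transition state is early in both members.

Where does the step end? The reaction energy in electronic energy between the minima at the two ends of the path at ωB97M-V/def2-TZVP//B3LYP-D3(BJ)/def2-SVP in the gas phase for the 1,3-dioxolan-2-yl member, -58.7 kcal/mol, is lower than that for the (methoxycarbonyl)methyl member, -56.3 kcal/mol.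

I check the two barriers once more on the geometry's own footing. The ester side has a barrier for the (methoxycarbonyl)methyl member of 16.7 kcal/mol in electronic energy above the complex of the two partners at B3LYP-D3(BJ)/def2-SVP in the gas phase. The dioxolane side has a barrier for the 1,3-dioxolan-2-yl member of 13.3 kcal/mol in electronic energy above the complex of the two partners at B3LYP-D3(BJ)/def2-SVP in the gas phase.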